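Let us start at the reactant end, with `C[CH2:7][O:9][C:6]1([NH2:3])NO1` drawn on the board and every bond still as drawn. What do we have? C6 belongs to a three-membered ring whose other members are a nitrogen and an oxygen. Outside that ring, C6 carries two groups: the amino nitrogen N3, which bears H3, and the ethoxy oxygen O9. O9 is bonded to C7, and C7 bears H7 and a methyl group.

Now the products: `[H]/[N:3]=[C:6]1\NO1`, `C[CH:7]=[O:9]` and `[H][H]`. Reading one side against the other, we can list what has to happen. H3-H7 forms. C7-H7 breaks, N3-H3 breaks, and C6-O9 breaks. C7-O9 rises to a double bond and gives us the aldehyde. C6-N3 rises to a double bond and gives us the imine on the small ring. If we trace the reacting atoms round, H3, N3, C6, O9, C7, H7 and back to H3, they close a ring of six atoms at the transition state.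

That leaves us with questions the drawing cannot answer. Where along the path does the transition state lie? Do the two bonds to hydrogen give way together or one after the other? And how high is the barrier for expelling dihydrogen in this way?

Two conventions are needed for what comes next. On the energies, unless something else is named, an energy here is an electronic energy at B3LYP-D3(BJ)/def2-SVP in the gas phase, and a barrier is counted from the minimum at the reactant end of the path. On the bonds, the bond orders are of Wiberg's kind, in the IAO basis.

We walk the path from the reactant side and stop near the start of the bond-changing stretch, with our eyes on the gap between the two hydrogens and on the link from C6 to the ethoxy oxygen. In the calculation, at 3% of the stretch of the path in which the bonds change the electronic energy at B3LYP-D3(BJ)/def2-SVP in the gas phase is 20.1 kcal/mol above the minimum at the reactant end of the path, with H3-H7 at 1.65 Å (bond order 0.01), C7-H7 at 1.11 Å (0.92), C6-O9 at 1.60 Å (0.81), N3-H3 at 1.02 Å (0.89).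

From here we keep four things in view as we move on: the separation of H3 and H7, the two bonds that hold these hydrogens to N3 and C7, and the distance from C6 to O9. The next stop is the top of the profile. Where is it? The transition state comes at 57% of the stretch of the path in which the bonds change. Looking at the six-atom ring there, we find that at 57% of the stretch of the path in which the bonds change the electronic energy at B3LYP-D3(BJ)/def2-SVP in the gas phase is 76.8 kcal/mol above the minimum at the reactant end of the path, with H3-H7 at 0.93 Å (bond order 0.51), C7-H7 at 1.61 Å (0.31), C6-O9 at 1.96 Å (0.29), N3-H3 at 1.44 Å (0.34).

What about the two hydrogens leaving their heavy atoms, one from carbon and one from nitrogen? The computed path settles this: along the path C7-H7 and N3-H3 change together.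

That leaves the height. The path's own level yields a barrier of 76.8 kcal/mol in electronic energy above the minimum at the reactant end of the path at B3LYP-D3(BJ)/def2-SVP in the gas phase. Single-point energies on the same geometries put beside it a barrier of 84.9 kcal/mol in electronic energy above the minimum at the reactant end of the path at ωB97M-V/def2-TZVP//B3LYP-D3(BJ)/def2-SVP in the gas phase.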